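`CCC[Se:3]CCC.C[C:8](=[O:5])[O:7][OH:4]`

By the time this step reaches its saddle point, which of the bonds around O4 have actually moved? The step as drawn is `CCC[Se:3]CCC.C[C:8](=[O:5])[O:7][OH:4]>>CCC[Se:3](CCC)=[O:4].C[C:8]([OH:5])=[O:7]`. As drawn, from left to right, this step is an oxidation of a selenide to the selenoxide by a peracid. Partner A is `CCC[Se:3]CCC`, which bears Se3, and partner B is `C[C:8](=[O:5])[O:7][OH:4]`, which bears O4, O5, H4, O7 and C8. Se3 carries two propyl groups. In the peroxide unit O4 stands between O7 and H4, and O7 is joined to C8, which bears a methyl group and the doubly bonded O5. Two bonds form, Se3-O4 and H4-O5, and two break, O4-H4 and O4-O7. In the same step C8-O5 drops to a single bond and O7-C8 rises to a double bond. O4 is the atom that passes from partner B to partner A, where it ends doubly bonded to Se3. The hydrogen H4 has to travel from O4 to O5 inside partner B. Does O4 reach selenium with its hydrogen still attached, or does the hydrogen leave in the same motion? Which partner supplies the electrons, and what does it cost to reach the geometry of the saddle point?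

Partner B starts with O4-O7 at 1.43 Å at the reactant end of the path and O4-H4 at 1.00 Å. The optimised saddle point has Se3-O4 at 2.36 Å and H4-O5 at 1.74 Å and O4-H4 at 1.00 Å and O4-O7 at 1.74 Å at the transition state. What moves in the passage across it? The structure has a single imaginary frequency of 271i cm-1. Of the stretching of the four forming and breaking bonds in the imaginary mode, Se3-O4 makes up 48%; of the stretching of the four forming and breaking bonds in the imaginary mode, O4-O7 makes up 49%.

Charges are IAO charges and bond orders are Wiberg bond orders in the IAO basis, at B3LYP-D3(BJ)/def2-SVP. How far has each bond come? Se3-O4 has made 31% of its change in bond order at the transition state, and O4-O7 has made 39% of its change in bond order. For the hydrogen, H4-O5 has made 10% of its change in bond order, and O4-H4 has made 1% of its change in bond order. Along the path O4-O7 changes before O4-H4, and along the path H4-O5 and O4-H4 change together. Along the path Se3-O4 changes before H4-O5. Where between the two ends does this structure lie? On average the four forming and breaking bonds stand at 20% of their change in bond order at the transition state, and the saddle point is early. Along the path the bonds change in one stage.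

Which partner supplies the electrons? Partner A has given up 0.36 e of charge at the transition state, and partner B has taken up 0.36 e of charge at the transition state. Within partner B, the calculation places O7 with a charge of -0.16 e at the reactant end of the path and O7 with a charge of -0.31 e at the transition state.

The price of this geometry comes next. The level is ωB97M-V/def2-TZVP//B3LYP-D3(BJ)/def2-SVP in the gas phase and the energies are given in electronic energy, unless something else is named; a barrier is counted from the separated molecules. For the bending of the two partners, the electronic distortion energy of partner B at B3LYP-D3(BJ)/def2-SVP in the gas phase, 17.8 kcal/mol, is larger than that of partner A, 2.3 kcal/mol. Against this stands an electronic interaction energy of -20.3 kcal/mol between the two distorted partners at the transition state at B3LYP-D3(BJ)/def2-SVP in the gas phase. How high is the step? The calculation gives a barrier of 11.5 kcal/mol in electronic energy above the separated molecules at ωB97M-V/def2-TZVP//B3LYP-D3(BJ)/def2-SVP in the gas phase. Where does the step end? Its balance is a -29.7 kcal/mol reaction energy in electronic energy between the separate, relaxed molecules of the two sides at ωB97M-V/def2-TZVP//B3LYP-D3(BJ)/def2-SVP in the gas phase.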